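`[H]/[N:6]=[CH:4]/C(C)[C:2](O)([C:5]#C)[OH:9]`

Notes to self on one step, bonds by label. Two bonds form: C4-C5 and N6-H9. Two bonds break: C2-C5 and O9-H9. Alongside these, C2-O9 rises to a double bond and C4-N6 drops to a single bond.

Reactant with labels: `[H]/[N:6]=[CH:4]/C(C)[C:2](O)([C:5]#C)[OH:9]`. C2 carries two hydroxyl groups, the alkynyl carbon C5, and the methyl-bearing carbon that links it to the imine carbon C4. H9 sits on O9, which is one of the two hydroxyl oxygens. N6 is the imine nitrogen, double-bonded to C4.

Product with labels: `C#[C:5][CH:4](C(C)[C:2](O)=[O:9])[NH2:6]`. Here the alkynyl group is attached to C4, N6 is an amino nitrogen holding the former H9, and C2 is the carbon of a carboxylic acid group. In words: the alkynyl group moves from C2 to C4, and the proton moves from O9 to N6, all in the same step.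

At the saddle point the reacting atoms form a ring of six atoms: H9, O9, C2, C5, C4, N6. The geometries of the saddle point and of the minima on both sides come from B3LYP-D3(BJ)/def2-SVP in the gas phase. The other two levels are single points on those geometries.

Questions to keep open while reading on. How high is the barrier for this step? How does the number differ when the level is changed on the same set of geometries? What is the reaction energy at each level?

Convention for everything below: barriers are counted from the minimum at the reactant end of the path; unless something else is named they are given in electronic energy, in the gas phase, at B3LYP-D3(BJ)/def2-SVP.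

Shifts come before the barriers, one level at a time. Set against B3LYP-D3(BJ)/def2-SVP, M06-2X/def2-TZVP//B3LYP-D3(BJ)/def2-SVP raises the barrier, counted from the minimum at the reactant end of the path, by 4.8 kcal/mol, both in electronic energy in the gas phase. Next level: set against B3LYP-D3(BJ)/def2-SVP, ωB97M-V/def2-TZVP//B3LYP-D3(BJ)/def2-SVP raises the barrier, counted from the minimum at the reactant end of the path, by 2.7 kcal/mol, both in electronic energy in the gas phase.

Now the barriers themselves, same order of levels: on the geometries optimised at B3LYP-D3(BJ)/def2-SVP, the saddle point's and those of the minima on both sides, the barrier in electronic energy above the minimum at the reactant end of the path in the gas phase comes to 41.5 kcal/mol at B3LYP-D3(BJ)/def2-SVP, 46.3 kcal/mol at M06-2X/def2-TZVP and 44.2 kcal/mol at ωB97M-V/def2-TZVP.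

Reaction energies get their own paragraph. At the geometry's own level the calculation gives a -24.5 kcal/mol reaction energy in electronic energy between the minima at the two ends of the path at B3LYP-D3(BJ)/def2-SVP in the gas phase. The second level has a -23.3 kcal/mol reaction energy in electronic energy between the minima at the two ends of the path at M06-2X/def2-TZVP//B3LYP-D3(BJ)/def2-SVP in the gas phase. For the third level the step comes out with a -24.0 kcal/mol reaction energy in electronic energy between the minima at the two ends of the path at ωB97M-V/def2-TZVP//B3LYP-D3(BJ)/def2-SVP in the gas phase.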